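Picture what the forecaster had in front of it: the two drawn structures, the list of bonds that change, and the method to be used. What did it lack? Every number of the calculation. So look at the drawing with the same eyes. The reactant is `CC(C)(C)[N:9]1[CH2:6][C:3]1(C)C`, a ring of three atoms, N9, C6 and C3. N9 bears a tert-butyl group, C6 is a methylene carbon, and C3 bears two methyl groups. The product is `CC(C)(C)[N+:9](=[CH2:6])[C-:3](C)C`, an open chain in which C3 is drawn with a negative formal charge and N9 with a positive one. Which bond must go? C3-C6 breaks, and as drawn, C6-N9 rises to a double bond.

Now the reasoning. The forecaster reasoned that the barrier would depend on the stretch needed in the ring bond and on the stability of the open product. It thought that the alkyl groups could not spread the charges of the product. The forecaster argued that the methyl groups on the carbon with the negative charge would make that charge less comfortable. It reasoned that no group able to hold charge was present, so the product should lie high in energy. From an energetically costly step the forecaster inferred a high barrier, and it expected a transition state that looks like the product. The breaking bond should then be stretched beyond a bonding distance at the saddle point.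

What does the calculation say of the geometry? At the saddle point the reacting atoms form a ring of three atoms, and the calculation gives a C3-C6 distance of 2.08 Å at the transition state. For what follows you need one convention: the charges are IAO charges and the bond orders are of Wiberg's kind, in the IAO basis, at B3LYP-D3(BJ)/def2-SVP on the data set's geometries. The calculation finds a C3-C6 bond order of 0.59 at the transition state, and on its progress: C3-C6 has made 64% of its change in bond order. The two bonds to nitrogen show a C3-N9 bond order of 1.23 and a C6-N9 bond order of 1.19. Where does the charge sit? The calculation puts 0.10 e on C3 and -0.32 e on C6.

Now you need energies, and a convention for them: energies are given in electronic energy at B3LYP-D3/TZVP in the gas phase, unless something else is named, and a barrier is counted from the reactant as the data set optimised it on its own. The RGD1 data set gives the energies, at B3LYP-D3/TZVP; ours, on the set's geometries, are the bond orders and charges, at B3LYP-D3(BJ)/def2-SVP; the set assigned the saddle point to this reaction with a trained classifier, and it reports no path followed from it at a DFT level. How high is the climb? The calculation gives a 39.0 kcal/mol barrier in electronic energy at B3LYP-D3/TZVP in the gas phase (above the reactant as the data set optimised it on its own). Between the two sides it gives a reaction energy in electronic energy at B3LYP-D3/TZVP in the gas phase (between the molecules of the two sides, each as the data set optimised it on its own) that comes to 25.8 kcal/mol. For the way back it gives a reverse barrier of 13.2 kcal/mol in electronic energy at B3LYP-D3/TZVP in the gas phase (above the product as the data set optimised it on its own).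

That leaves the verdicts, item by item. On the barrier: the blind forecast of 37.0 kcal/mol for the barrier in electronic energy at B3LYP-D3/TZVP in the gas phase (above the reactant as the data set optimised it on its own) came out 2.0 kcal/mol too low, which counts as a hit. On the breaking bond: the blind forecast of 2.10 Å for C3-C6 at the transition state came out 0.02 Å too long, which counts as a hit. On the position of the saddle point: the blind forecast that the transition state would be late holds: this is a late transition state.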